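`CC[S@@:3](=[O:7])[S:4][CH3:8]`

Look at the reacting atoms and at what hangs on them. S3 carries an ethyl group, a double bond to O7 and a single bond to S4, and S4 carries C8, the carbon of a methyl group, with H8 as one of its three hydrogens. Take the step as drawn: `CC[S@@:3](=[O:7])[S:4][CH3:8]>>CC[S:3][OH:7].[S:4]=[CH2:8]`. The step drawn here, read from left to right, is a syn elimination of a thiosulfinate over five centres, giving a thiocarbonyl compound and a sulfenic acid. What do you find on the right? One product is the sulfenic acid `CC[S:3][OH:7]`, where S3 bears the ethyl group and O7, and O7 bears the former H8. The other is the thiocarbonyl compound `[CH2:8]=[S:4]`, with S4 on a methylene carbon, C8. Which bond is new? H8-O7 forms. Which are gone? H8-C8 and S4-S3 break, and H8 passes from C8 to O7. Meanwhile S3-O7 drops to a single bond and C8-S4 rises to a double bond. And S3 itself? You see it drawn with a fixed configuration in the reactant, and with two neighbours and no such mark in the acid. Electronic energies in the gas phase are used throughout; the two levels differ in how the energy is computed, not in the structures: the geometries are those of B3LYP-D3(BJ)/def2-SVP; reaction energies are differences between the separate, relaxed molecules of the two sides. For this step the calculation gives a reaction energy of 22.3 kcal/mol at B3LYP-D3(BJ)/def2-SVP and of 29.2 kcal/mol at B3LYP-D3(BJ)/def2-TZVP: the reaction energy shifts by +6.9 kcal/mol. For this class (83 counted steps), shifts run from +5.6 kcal/mol to +8.2 kcal/mol in eight cases of ten, with a median of +7.1 kcal/mol; this step is among those counted and lies inside that span. With a further step of this class in hand, the reaction energy at B3LYP-D3(BJ)/def2-TZVP is estimated as the one at B3LYP-D3(BJ)/def2-SVP plus 7.1 kcal/mol, usually to within 1.5 kcal/mol (how far that span reaches from its median); such a margin covers the move from one level to the other and says nothing of the error left at the second. On this step: 22.3 kcal/mol plus 7.1 kcal/mol gives 29.4 kcal/mol; the calculation at B3LYP-D3(BJ)/def2-TZVP has 29.2 kcal/mol; the difference, 0.2 kcal/mol, is inside the margin.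

How often such an estimate holds was counted on some computed cases of the class; for further cases it may hold less often.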